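`Fc1ccc[cH:7][c:2]1[C:1](=[O:6])[NH:5][c:4]1[cH:3]c(cn2c(C)nnc12)-c1c(OCCC)ccc(Cl)c1`

The fused bicycle, a triazole ring sharing an edge with a pyridine ring, stays the same on both sides of the step. It keeps its methyl group and its chlorinated propoxyphenyl substituent, and the benzoyl ring keeps the fluorine on the ring carbon bonded to C2. The molecule is `Fc1ccc[cH:7][c:2]1[C:1](=[O:6])[NH:5][c:4]1[cH:3]c(cn2c(C)nnc12)-c1c(OCCC)ccc(Cl)c1`. The question asks how this molecule moves about C1-N5 and what that motion costs. C1 is the carbonyl carbon, bonded to O6 and to C2 of the fluorinated ring, and N5 carries H5 and C4 of the pyridine ring.

No bond forms or breaks: this is a turn about the carbon-nitrogen bond of an N-aryl amide.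

The propoxy chain and the chlorine sit on the outer phenyl ring, several bonds from the moving axis.

The neural network potential OrbMol v2 supplied the geometries and energies.

The forecaster read the start as the usual trans amide, with C4 on the oxygen side and H5 toward the fluorinated benzoyl ring, and took this form to be nearly flat and helped by several contacts: H5 to the ortho fluorine and the neighbouring triazole nitrogen, and the hydrogen on C3 to O6. The end was judged a cis amide, with H5 beside O6 and the bicyclic aryl pushed against the benzoyl ring, where the fluorine contact and the contact from C3 to oxygen were lost and the two rings had to twist. The hydrogen bond to the triazole nitrogen was thought likely to survive through adjustment about C4-N5, and the end was placed above the start by somewhat more than in a plain anilide. For the barrier the forecaster looked chiefly to the broken overlap between the lone pair on N5 and the carbonyl. The electron-poor fused heteroaryl and the benzoyl ring were both seen as competing for that lone pair (mistakenly in the case of the benzoyl ring, which instead competes with the lone pair for the carbonyl) and lowering the cost below that of a simple secondary amide, while the contacts lost from the start were allowed to raise it slightly. At the saddle point C1-N5 was pictured as losing its partial double-bond character and stretching to almost a single bond.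

Which groups exchange sides of the axis? C4 and H5 trade places: C4 is on the side of O6 at the start, H5 at the end. The torsion O6-C1-N5-H5 runs from about 180° through 71° in the transition state to about 0°, and the torsion O6-C1-N5-C4 runs from about 0° at the start to -62° at the transition state and to about -160° at the end. At the transition state both groups on N5 lean toward O6, one on each face of the carbonyl plane.

Only one of the two paths over the top was computed.

What does the axis itself do? At the start C1-N5 is 1.36 Å, at the transition state 1.45 Å, at the end 1.38 Å. The guess for the axis at the transition state, 1.44 Å, turned out 0.01 Å too short. At the start the angle sum at N5 is 360°, at the transition state about 345°, at the end 357°. C4-N5 turns as well on the way. The twist about C4-N5 (zero when flat) goes from about 5° at the start to about 35° at the saddle point and to about 55° at the end. C1-C2 turns as well on the way. The departure from flat about C1-C2 moves from about 5° at the start to about 20° in the transition structure and to about 55° at the end.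

The potential aims to copy ωB97M-V/def2-TZVPD.

The energy profile comes from this same calculation.

The measure is gas-phase electronic energy, from the starting minimum.

The calculation finds a barrier of 19.5 kcal/mol.

One starting conformer lies behind the barrier.

The guess for the barrier, 15.5 kcal/mol, lay 4.0 kcal/mol too low. The end lies 8.0 kcal/mol above the start, which leaves a barrier of 11.5 kcal/mol for the way back. The forecast of 5.5 kcal/mol for end minus start turned out 2.5 kcal/mol too low.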